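The forecaster thought of one oxygen atom passing from a three-membered peroxide ring to a sulfur when it saw this step: `COC(=O)C[S:9]C.C[C@@:7]1(C(F)(F)F)[O:6][O:5]1>>COC(=O)C[S@:9](C)=[O:6].C[C:7](C(F)(F)F)=[O:5]`. The step drawn here, read from left to right, is an oxidation of a sulfide to a sulfoxide by a dioxirane. Partner A is `COC(=O)C[S:9]C`, which bears S9, and partner B is `C[C:7]1(C(F)(F)F)[O:6][O:5]1`, which bears O5, O6 and C7.

Let us read the board before anyone reasons further. Partner B is a three-membered ring. Its ring atoms are C7, O5 and O6, and C7 also carries a methyl group and a trifluoromethyl group. In partner A, S9 carries a methyl group and a methylene group, and that methylene group leads on to the ester group. On the product side we draw S9 with O6 as the sulfoxide oxygen, and C7 with O5 as a ketone carbonyl. So S9-O6 forms, O6-O5 breaks and O6-C7 breaks, while O5-C7 gains double-bond character.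

Now we follow the reasoning made from these drawings alone. The forecaster reasoned that the lone pair on S9 would attack O6 along the axis of the oxygen-oxygen bond. It expected O6-O5 to open as the new bond to sulfur formed. The forecaster judged that the peroxide bond should be the one to open first. It expected O6-C7 to be severed after the barrier. The forecaster argued that the trifluoromethyl group should make the ring strongly electrophilic. It thought the sulfur a good soft nucleophile. It assumed that the ester group one carbon away would temper that sulfur only slightly. The forecaster expected these substituents to push the barrier down. It reasoned that the step should be strongly exothermic. It concluded that the transition state should sit early with only partial bond reorganization. It expected O6-O5 to be clearly stretched at the transition state and O6-C7 to be only slightly longer than in the ring.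

We leave the forecast there and turn to the calculation. Before any energy goes on the board, we fix the setting: the setting, unless another is named: electronic energy, ωB97M-V/def2-TZVP//B3LYP-D3(BJ)/def2-SVP, the gas phase, with a barrier measured from the separated molecules.

How high is the climb? The calculation gives a 6.4 kcal/mol barrier at ωB97M-V/def2-TZVP//B3LYP-D3(BJ)/def2-SVP in the gas phase, in electronic energy, above the separated molecules. The blind forecast of 10.0 kcal/mol for the barrier in electronic energy above the separated molecules at ωB97M-V/def2-TZVP//B3LYP-D3(BJ)/def2-SVP in the gas phase turned out 3.6 kcal/mol too high. Beside it we write the whole step, with a reaction energy of -49.4 kcal/mol at ωB97M-V/def2-TZVP//B3LYP-D3(BJ)/def2-SVP in the gas phase, in electronic energy, between the separate, relaxed molecules of the two sides.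

Now the geometry, one bond at a time. We take the oxygen-oxygen bond of the ring. The optimised structures have an O6-O5 distance of 1.50 Å at the reactant end of the path and an O6-O5 distance of 1.78 Å at the transition state. The forecast of 1.90 Å for O6-O5 turned out 0.12 Å too long, which counts as a hit.

Next comes the carbon-oxygen bond that O6 has to give up. Here we write an O6-C7 distance of 1.38 Å at the reactant end of the path and an O6-C7 distance of 1.39 Å at the transition state. For this bond, the forecast of 1.45 Å for O6-C7 turned out 0.06 Å too long, which counts as a hit.

Then the incoming bond to sulfur, for which we have an S9-O6 distance of 2.30 Å and an S9-O6 distance of 1.52 Å at the product end of the path.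

What do the frontier orbitals of the two partners look like? Partner A brings the HOMO of partner A at -6.2 eV at B3LYP-D3(BJ)/def2-SVP, and partner B brings the LUMO of partner B at -1.4 eV at B3LYP-D3(BJ)/def2-SVP. The gap from the HOMO of partner A to the LUMO of partner B at B3LYP-D3(BJ)/def2-SVP, 4.8 eV, is smaller than the gap from the HOMO of partner B to the LUMO of partner A at B3LYP-D3(BJ)/def2-SVP, 8.0 eV.

Before charges and bond orders, one convention: the charges are IAO charges and the bond orders are of Wiberg's kind, in the IAO basis, at B3LYP-D3(BJ)/def2-SVP. Let us see where the charge goes. Partner A has given up 0.36 e of charge at the transition state, and partner B has taken up 0.36 e of charge at the transition state.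

How much energy goes into reshaping the two partners? The electronic distortion energy of partner B at B3LYP-D3(BJ)/def2-SVP in the gas phase, 14.9 kcal/mol, is larger than that of partner A, 1.5 kcal/mol. The other side of the ledger is an electronic interaction energy of -22.4 kcal/mol between the two distorted partners at the transition state at B3LYP-D3(BJ)/def2-SVP in the gas phase.

What motion carries the system across the top? The transition state has a single imaginary frequency of 126i cm-1. S9-O6 makes up 66% of the stretching of the three forming and breaking bonds in the imaginary mode, and O6-O5 makes up 33% of the stretching of the three forming and breaking bonds in the imaginary mode. O6-C7 makes up 1% of the stretching of the three forming and breaking bonds in the imaginary mode.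

The final question on the board is how far each bond has come. We read an S9-O6 bond order of 0.32 at the transition state, an O6-O5 bond order of 0.61 and an O6-C7 bond order of 0.92. Alongside these stands an O5-C7 bond order of 1.02. S9-O6 has covered 27% of the way to its product bond order, and O6-O5 has covered 37% of the way to its product bond order. O6-C7 has covered 2% of the way to its product bond order. O6-O5 is further along than O6-C7 at the transition state, and at the transition state, O6-C7 is less advanced than S9-O6. One further figure for this point is a synchronicity of 0.55 at the transition state. The three forming and breaking bonds have made 22% of their change in bond order on average at the transition state. As for the position on the path, the blind forecast that the transition state would be early holds: this is an early transition state.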